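`CC/[C:4]([CH2:7]C)=[O+:9]/[O-:2]`

Two ethyl groups sit on C4 of the carbonyl oxide, and C7 is the methylene carbon of one of them, bearing a methyl group and the hydrogen H7: `CC/[C:4]([CH2:7]C)=[O+:9]/[O-:2]>>CC/[C:4](=[CH:7]/C)[O:9][OH:2]`. As drawn, from left to right, this step is a 1,4-shift of a hydrogen from the syn alkyl group of a carbonyl oxide to its end oxygen. In the reactant, C4 is double-bonded to O9, which carries a formal positive charge, and O9 is singly bonded to the end oxygen O2, which carries a formal negative charge. H7 passes from C7 to O2: the H7-C7 bond breaks and the new H7-O2 bond forms. C7-C4 rises to a double bond, and C4-O9 drops to a single bond. The product, `C/[CH:7]=[C:4](/CC)[O:9][OH:2]`, is a hydroperoxide without formal charges. Its double bond joins C4, which bears the ethyl group and O9, to C7, which bears the methyl group and one hydrogen. The barriers told here are electronic energies, all at B3LYP-D3(BJ)/def2-SVP; barriers are heights above the reactant at its lowest located minimum; nothing was optimised in a solvent model: the gas-phase geometries are kept, and the energy in such a model is computed on them as they are. For this step a barrier of 18.8 kcal/mol in the gas phase stands beside one of 20.8 kcal/mol in a conductor-like polarizable continuum model of toluene: a change of +2.0 kcal/mol. Among the steps counted for the class, 62 in all, the median of the shifts is +1.0 kcal/mol, and +0.5 kcal/mol to +1.6 kcal/mol is the span of eight in ten; this step, itself counted, lies above that span. Where a further step of this class comes in, add 1.0 kcal/mol to its barrier in the gas phase to estimate the one in the conductor-like model of toluene, plus or minus 0.6 kcal/mol, the span's greatest distance from the median; no error of a continuum model is in that margin, only the spread of the shift; more than half of the median shift is margin here (0.6 kcal/mol of 1.0 kcal/mol): the direction carries to a further step, the size much less so. Worked through for this step, 18.8 kcal/mol plus 1.0 kcal/mol equals 19.8 kcal/mol; computed in the conductor-like model of toluene, the barrier is 20.8 kcal/mol; the gap, 1.0 kcal/mol, lies outside the margin; with nothing added the gap would be 2.0 kcal/mol.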